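Take the reaction as drawn and look at which groups sit on or next to the reacting atoms: `CCC[C:1]#[N+:5][S-:6].CO[CH:3]=[CH2:7]>>CCC[C:1]1=[N:5][S:6][CH2:7][C@H:3]1OC`. As drawn, from left to right, this step is a 1,3-dipolar cycloaddition of a nitrile sulfide to an alkene.

What does the nitrile sulfide carry? C1 bears a straight propyl chain, and that chain is its one substituent. C1 is joined by a triple bond to N5, which has a formal positive charge. N5 is joined in turn to S6, the terminal atom of the molecule, which has a formal negative charge. So you have a row of three reacting atoms, with carbon at one end and sulfur at the other.

And the alkene? Its double bond runs between C3 and C7. C3 bears a methoxy group and one hydrogen, so you find an oxygen right next to this reacting carbon. C7 is a methylene end, with two hydrogens and nothing else.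

Which bonds change? Two bonds form. C1-C3 joins the carbon with the propyl chain to the carbon with the methoxy group, and S6-C7 joins the sulfur to the methylene end. C1-N5, drawn as a triple bond on the left, is a double bond in the product. C3-C7 drops to a single bond.

What is new in the product? You now have a neutral ring of five atoms, running C1, N5, S6, C7, C3. C1 keeps the propyl chain and is now bonded to C3, which is a stereocentre with its methoxy group and its hydrogen.

Gas phase, electronic energies, barriers from the separated molecules; the geometries come from B3LYP-D3(BJ)/def2-SVP. From M06-2X/def2-TZVP to ωB97M-V/def2-TZVP this step's barrier goes from 14.4 kcal/mol to 13.1 kcal/mol: by -1.3 kcal/mol. Over 453 steps of the class, computed alike, that change has a median of -1.4 kcal/mol; its middle eight tenths run from -2.0 kcal/mol to -0.9 kcal/mol: this step lies inside that span. In eight of ten or more of these steps the class's median, added to the barrier at M06-2X/def2-TZVP, gave the barrier at ωB97M-V/def2-TZVP to within 0.6 kcal/mol: on a next step of the class computed alike allow for that much. For this step the sum is 13.0 kcal/mol and the barrier at ωB97M-V/def2-TZVP 13.1 kcal/mol: 0.1 kcal/mol apart, within the allowance.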